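`COC(=O)c1ccc([C@@H:7]([F:6])[CH2:4][SiH3:9])cc1>>COC(=O)c1ccc([CH:7]=[CH2:4])cc1.[F:6][SiH3:9]`

`c1cc([C@@H:7]([F:6])[CH2:4][SiH3:9])ccn1>>[F:6][SiH3:9].c1cc([CH:7]=[CH2:4])ccn1`

Each of the two reactions drawn here, read from left to right, is a four-centre beta-elimination of a 2-substituted ethylsilane.

The single change between the two structures lies in the aryl group on C7: the 4-(methoxycarbonyl)phenyl member carries a benzene ring with a methyl ester at the ring position opposite C7, and the 4-pyridyl member carries a pyridine ring, joined to C7 through the ring carbon opposite the nitrogen. The rest of the two reactants is drawn alike. C7 bears the fluorine F6, one hydrogen and the aryl group, and it is a stereocentre. C4 is a methylene carbon joined to C7 and to the silicon Si9, which carries three hydrogens. In both reactions Si9-F6 forms, Si9-C4 breaks, C7-F6 breaks, and C4-C7 rises to a double bond. The changed group sits directly on C7, an atom that loses a bond, and next to C4. The ester group and the ring nitrogen stand across the ring from C7, and neither takes part in a bond that changes. Each reaction gives two products: an alkene, with the aryl group of that member still on C7 and C4 as its methylene end, and the fluorosilane that holds Si9 and F6.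

For either member a barrier is the height above the reactant at its lowest located minimum; no structure is optimised anew for the other kind of energy: geometries and harmonic frequencies are those of B3LYP-D3(BJ)/def2-SVP; at 1.0 kcal/mol or less a gap counts as too close to call; the level and the medium stay the same throughout: B3LYP-D3(BJ)/def2-SVP, in the gas phase; the free energies are for 298.15 K, each molecule taken as an ideal gas at 1 atm.

For the 4-(methoxycarbonyl)phenyl member the barrier in electronic energy is 32.2 kcal/mol, for the 4-pyridyl member it is 33.5 kcal/mol; the gap is 1.3 kcal/mol, and the lower barrier is the 4-(methoxycarbonyl)phenyl member's.

The 4-(methoxycarbonyl)phenyl member's barrier stands at 30.9 kcal/mol and the 4-pyridyl member's at 32.3 kcal/mol in free energy; the 4-(methoxycarbonyl)phenyl member's is the lower by 1.4 kcal/mol.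

Between electronic energy and free energy the two barriers move by -1.3 kcal/mol (the 4-(methoxycarbonyl)phenyl member) and -1.2 kcal/mol (the 4-pyridyl member); the gap between the two, counted as the 4-pyridyl member's barrier less the 4-(methoxycarbonyl)phenyl member's, changes from +1.3 kcal/mol to +1.4 kcal/mol, by 0.1 kcal/mol.

With 187 pairs of 146 reactions of this class counted, 1.3 kcal/mol is the median size of a barrier's move and 0.6 kcal/mol that of a gap's; eight of ten gaps move by 1.2 kcal/mol or less; counted over the 154 pairs whose gap is called in electronic energy: the same order in free energy in 138, the other order in none, too close to call in 16; the count takes in this pair too.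

When a further pair of the class is taken up, the gap in free energy is usually found within 1.2 kcal/mol of the gap in electronic energy; a single barrier is another matter: its median move, 1.3 kcal/mol, is at least twice the gap's, 0.6 kcal/mol; these numbers leave aside how near the harmonic treatment comes to the truth.

Here the gap moves by 0.1 kcal/mol, which is within the allowance of 1.2 kcal/mol; the 4-(methoxycarbonyl)phenyl member has the lower barrier in electronic energy and in free energy alike: the order holds.

How often such an estimate holds was counted on some computed cases of the class; for further cases it may hold less often.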